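How high is the barrier when a thiophene ring passes from boron to palladium in this phosphine complex? The step in question is drawn here: `[Pd+:4]([c:6]1c(nn2c1nc(nc2CC)CC)-c1ccccc1)(<-[P:3](c1ccccc1-c1ccccc1)(C(C)(C)C)C(C)(C)C)<-[OH:5][B-:1](O)([c:2]1sccc1)O>>[Pd:4]([c:2]1cccs1)(<-[P:3](c1ccccc1-c1ccccc1)(C(C)(C)C)C(C)(C)C)(<-[OH:5][B:1](O)O)[c:6]1c2n(c(CC)nc(n2)CC)nc1-c1ccccc1`. The neural network potential OrbMol v2 gave coordinates and energies. In the start, Pd4 holds a fused bicyclic heteroaromatic core through C6; that core carries a phenyl ring on the carbon beside C6 and ethyl groups on its other ring. Pd4 holds O5 as well, a hydroxyl oxygen on boron, and B1 bears further hydroxyl groups along with the thiophene ring, attached through C2, the ring carbon beside sulfur. The phosphine is biphenylyl di-tert-butylphosphine, bound through P3. As drawn, the step is a transmetalation from a bound boronate. The thiophene ring is the group that travels, while the other groups on the metal stay in place. The bond Pd4-C2 is completed, and C2-B1 is lost. In the end form B1 carries only its hydroxyl groups and stays on Pd4 through O5.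

The drawing leaves several matters open. Where is C2 before the step begins? How do the atoms on palladium arrange themselves at the saddle point? How far has the boron centre travelled toward its final shape by then? The geometry can now be taken point by point, from the first minimum to the second. The drawing leaves it out, but C2 bridges B1 and Pd4 from the start, and in the first minimum the angle Pd4-C2-B1 is 84°, at the transition state 81°. At the transition state the four atoms on Pd4 pair off, C2 across from P3 and O5 across from C6. At the transition state Pd4-C2 reads 2.15 Å; it is 2.44 Å in the first minimum and 2.02 Å in the second minimum. C2-B1 moves from 1.64 Å in the first minimum to 1.90 Å at the saddle, while Pd4-C6 moves from 1.99 Å through 1.99 Å in the transition state to 1.98 Å. At the transition state B1-O5 is 1.49 Å; it is 1.54 Å in the first minimum and 1.40 Å in the second minimum, and the sum of the three oxygen-boron-oxygen angles at B1 moves from 330° through 338° at the saddle to 360°. Pd4-O5 is 2.13 Å in the first minimum and 2.15 Å at the transition state. The potential imitates ωB97M-V with def2-TZVPD.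

The energies come next. Gas-phase electronic energy is meant, measured from the starting form. On its way from the first minimum the system crosses a 6.7 kcal/mol barrier. The path was traced from a single initial conformer. The end lies 9.0 kcal/mol below the start, and this step carries a return barrier of 15.7 kcal/mol. The earlier and later steps of the cycle were not computed.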